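`C[C@@:7]1(c2c(F)c(F)c(F)c(F)c2F)[CH:8]=[CH:2][O:3]1>>C/[C:7](c1c(F)c(F)c(F)c(F)c1F)=[CH:8]/[CH:2]=[O:3]`

`C[C@@:7]1(C(F)F)[CH:8]=[CH:2][O:3]1>>C/[C:7](C(F)F)=[CH:8]/[CH:2]=[O:3]`

One class holds both reactions shown: taken from left to right as drawn, either one is a four-electron ring opening of a 2H-oxete.

The pentafluorophenyl member and the difluoromethyl member share the same reacting atoms, O3, C2, C8 and C7, and each has a methyl group on C7 on both sides. The left-hand side of each member is one molecule, a four-membered ring of these atoms, in which C2 and C8 are joined by a double bond and C7 is a saturated ring carbon bound to O3. The right-hand side of each member is one open-chain molecule, an unsaturated aldehyde with C2 as its carbonyl carbon. O3-C7 breaks, and the ring is gone. C2-C8 drops to a single bond. C8-C7 rises to a double bond, and O3-C2 rises to a double bond. The one group that is changed stands on C7. In the pentafluorophenyl member it is a benzene ring with five fluorine atoms, attached through its sixth ring carbon. In the difluoromethyl member it is a single carbon with two fluorine atoms and one hydrogen. In each member the group sits directly on an atom whose bonds change, and it is next to C8 on both sides. On the left-hand side its carbon neighbour C7 holds O3 in the ring. On the right-hand side C7 is a double-bonded carbon, with O3 at the other end of the chain.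

Gas phase and electronic energy are common to the four reaction energies; at neither level is a structure relaxed again: reactants and products stand as optimised at B3LYP-D3(BJ)/def2-SVP; lower means more negative or less positive, and a lower member is named only where the two differ by more than 1.0 kcal/mol; both reaction energies are defined alike: the difference between the reactant and the product, each at its lowest located minimum, with the left-hand side subtracted. The reaction energies at B3LYP/def2-SVP are -29.0 kcal/mol (the pentafluorophenyl member) and -24.9 kcal/mol (the difluoromethyl member); the pentafluorophenyl member's reaction energy is the lower of the two, by 4.1 kcal/mol. For the reaction energy at B3LYP-D3(BJ)/def2-SVP the calculation returns -29.2 kcal/mol for the pentafluorophenyl member and -24.9 kcal/mol for the difluoromethyl member; the two differ by 4.3 kcal/mol, with the pentafluorophenyl member the lower. The difference, the difluoromethyl member's reaction energy less the pentafluorophenyl member's, is what a formal exchange would cost or give: the difluoromethyl member's reaction forwards together with the pentafluorophenyl member's backwards. On going from B3LYP/def2-SVP to B3LYP-D3(BJ)/def2-SVP the reaction energy of the pentafluorophenyl member shifts by -0.2 kcal/mol, the one of the difluoromethyl member by 0.0 kcal/mol; with its sign, the difference is +4.1 kcal/mol before and +4.3 kcal/mol after the change, 0.2 kcal/mol apart. The count for this class covers 368 pairs built from 264 reactions: the median sizes are 0.6 kcal/mol for the shift of a reaction energy and 0.3 kcal/mol for the change of a difference; in eight pairs out of ten the change stays at 0.6 kcal/mol or less; for the 310 pairs that can be ranked at B3LYP/def2-SVP, the ranking at B3LYP-D3(BJ)/def2-SVP is the same in 297, reversed in none and too close to call in 13; this pair is part of that count. For a pair of the class that was not counted, take the difference at B3LYP-D3(BJ)/def2-SVP to be its value at B3LYP/def2-SVP: within 0.6 kcal/mol of that value eight times out of ten; the lower member stays the lower in 297 of 310 pairs that can be ranked; the 0.3 kcal/mol of a difference compares with 0.6 kcal/mol for a reaction energy on its own: at least double; whether either level is right in itself, these counts do not say. Carried over unchanged, this pair's difference would be off by 0.2 kcal/mol, within the 0.6 kcal/mol allowed; the ranking is the same both times: the pentafluorophenyl member lies lower at B3LYP/def2-SVP and at B3LYP-D3(BJ)/def2-SVP.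

How often such an estimate holds was counted on some computed cases of the class; for further cases it may hold less often.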